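`C[N+:2](=[CH2:9])[CH2-:1].CC(=O)N[CH:5]=[CH2:3]>>CC(=O)N[C@H:5]1[CH2:1][N:2](C)[CH2:9][CH2:3]1`

`C[N+:2](=[CH2:9])[CH2-:1].C[CH:5]=[CH2:3]>>C[N:2]1[CH2:9][CH2:3][C@@H:5](C)[CH2:1]1`

One class holds both reactions shown: taken from left to right as drawn, either one is a 1,3-dipolar cycloaddition of an azomethine ylide to an alkene.

One group is swapped between these two drawings: the acetamido member carries an acetamido group on C5, attached through its nitrogen, and the methyl member carries a methyl group there. On the left-hand side of each reaction stand two separate molecules. One is the azomethine ylide `[CH2:9]=[N+:2]([CH2-:1])C`, the same in both members, with a double bond from N2 to C9, a positive charge on N2 and a negative charge on C1. The other is the alkene, `[CH2:3]=[CH:5]NC(C)=O` in the acetamido member and `[CH2:3]=[CH:5]C` in the methyl member, with its double bond between C3 and C5. On the right-hand side of each stands one molecule, `CC(=O)N[C@@H:5]1[CH2:3][CH2:9][N:2](C)[CH2:1]1` for the acetamido member and `C[C@@H:5]1[CH2:3][CH2:9][N:2](C)[CH2:1]1` for the methyl member, built on a saturated five-membered ring of N2, C1, C5, C3 and C9. Two new bonds stand there in both members: C9-C3 and C1-C5. C9-N2 drops to a single bond, C3-C5 drops to a single bond, and the charges on N2 and C1 are gone. On the left-hand side the changed group sits directly on C5, an alkene carbon. On the right-hand side it sits on that same atom, now a ring carbon bonded to C1 and C3, so in each member it stands on an atom whose bonds change.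

One definition serves both members: right-hand side less left-hand side, taken between the separate, relaxed molecules of the two sides; the same structures, those optimised at B3LYP-D3(BJ)/def2-SVP, are used at both levels; lower means more negative or less positive, and a lower member is named only where the two differ by more than 1.0 kcal/mol; what is compared throughout is the electronic reaction energy in the gas phase. Taken at B3LYP-D3(BJ)/def2-SVP, the reaction energy is -67.0 kcal/mol in the acetamido member's case and -69.1 kcal/mol in the methyl member's, so that the methyl member lies 2.1 kcal/mol lower. The acetamido member's reaction energy at B3LYP-D3(BJ)/def2-TZVP amounts to -60.2 kcal/mol, the methyl member's to -61.8 kcal/mol; the difference comes to 1.6 kcal/mol, and the lower value belongs to the methyl member. Subtracting the acetamido member's reaction energy from the methyl member's gives the energy of a formal exchange: the methyl member's reaction forwards, the acetamido member's backwards. As the level changes, the acetamido member's reaction energy shifts by +6.8 kcal/mol, the methyl member's by +7.3 kcal/mol; with its sign, the difference is -2.1 kcal/mol before and -1.6 kcal/mol after the change, 0.5 kcal/mol apart. The count for this class covers 603 pairs built from 487 reactions: 0.5 kcal/mol is the median size of a difference's change, 6.9 kcal/mol that of a reaction energy's shift; in eight pairs out of ten the change is 1.1 kcal/mol or less; 488 pairs can be ranked at B3LYP-D3(BJ)/def2-SVP, and at B3LYP-D3(BJ)/def2-TZVP the ranking is unchanged in 441, reversed in none and lost, as too close, in 47; the pairs counted for the class include this pair. Looking ahead to the next pair of this class, no correction is applied: the difference at B3LYP-D3(BJ)/def2-SVP is taken over at B3LYP-D3(BJ)/def2-TZVP, and eight times out of ten that misses by 1.1 kcal/mol or less; the lower member stays the lower in 441 of 488 pairs that can be ranked; a difference changes by 0.5 kcal/mol in the median, a reaction energy on its own shifts by 6.9 kcal/mol: at least twice as much; the counts compare one setting with the other and give no verdict on either level. The rule, applied to this pair, misses by 0.5 kcal/mol, within the 1.1 kcal/mol allowed; and the methyl member keeps the lower reaction energy from B3LYP-D3(BJ)/def2-SVP to B3LYP-D3(BJ)/def2-TZVP.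

How often such an estimate holds was counted on some computed cases of the class; for further cases it may hold less often.

The reaction energies are better taken from ωB97M-V/def2-TZVP, which on the same geometries gives -72.4 kcal/mol for the acetamido member and -73.4 kcal/mol for the methyl member.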